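The bonds that change are read from this step: `[Au+:4]<-1(<-[C:5]2N(CCN2c2c(C)cc(cc2C)C)c2c(cc(cc2C)C)C)<-[C:3](c2cc(-c3ccc(NC4=C(C(O[C@@H]4OC)=O)Cl)cc3)ccc2[NH2:2])#[C:1]1C>>[Au:4](<-[C:5]1N(c2c(cc(cc2C)C)C)CCN1c1c(cc(C)cc1C)C)[C:3]1=[C:1](C)[NH2+:2]c2ccc(cc12)-c1ccc(cc1)NC1[C@@H](OC)OC(C=1Cl)=O`. In short, by the drawing, C1-N2 forms, and Au4-C1 breaks. What happens here is the closure of a five-membered ring by a neighbouring heteroatom on a gold-bound alkyne. At the start Au4 carries a dimesityl imidazolidinylidene carbene. The geometries and energies stem from a neural network potential, OrbMol v2. The second partner of Au4 is the alkyne C3-C1, held side-on. Carbon C1 carries a methyl group, and C3 carries a benzene ring whose neighbouring ring carbon bears the amino group N2. That benzene ring leads on through a second benzene ring to a secondary amine on a chlorinated lactone ring with a methoxy group, a part without labels. In the end structure, N2 bears two hydrogens and shares a new ring with C1, C3 and two benzene carbons, and this ring is fused to the benzene ring, while Au4 is bonded to C3 and C5.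

The drawing leaves several questions open. How far apart are C1 and N2 in the transition state? How does the gold move from its side-on hold to C3 alone? What becomes of the alkyne, and of the axis through C5, Au4 and C3? What does the step cost?

At the saddle point C1-N2 is 2.29 Å, at the end 1.52 Å. Au4-C1 is 2.23 Å at the start, 2.69 Å at the saddle point and 3.06 Å at the end. Au4-C3 is 2.23 Å at the start, 2.08 Å in the transition state and 2.04 Å at the end. C3-C1 moves from 1.23 Å through 1.26 Å at the transition state to 1.33 Å. At the saddle point the angle Au4-C3-C1 comes to 105°; it is 74° at the start and 129° at the end. The angle C5-Au4-C3 is 176° both at the transition state and at the end. Au4-C5 comes to 2.03 Å at the transition state, against 2.04 Å at the start and 2.04 Å at the end.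

OrbMol v2 imitates ωB97M-V/def2-TZVPD, and a small network taught at that level on like steps corrected the electronic energies. The electronic energies hold no zero-point energy, and the complex is a cation with one charge, computed without a counterion. Values are gas-phase electronic energy, measured from the starting minimum. The path crosses a saddle point 12.5 kcal/mol above the start. A single initial conformer stands behind the barrier. The step ends 7.1 kcal/mol below its start. The same saddle point gives an activation barrier of 19.6 kcal/mol for the way back.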